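`CC(C)O/[CH:3]=[CH:1]\[CH2:7][O:5][C:6]#[N:4]>>CC(C)O[C@@H:3]([CH:1]=[CH2:7])[N:4]=[C:6]=[O:5]`

`N#Cc1ccc(/[CH:3]=[CH:1]\[CH2:7][O:5][C:6]#[N:4])cc1>>N#Cc1ccc([C@@H:3]([N:4]=[C:6]=[O:5])[CH:1]=[CH2:7])cc1`

The pair shown is made of two reactions of a single class: from left to right as drawn, a [3,3]-sigmatropic rearrangement of an allylic cyanate or thiocyanate to an isocyanate or isothiocyanate each time.

The isopropoxy member and the 4-cyanophenyl member share six labelled atoms, C3, C1, C7, O5, C6 and N4, and the same bond changes among them. On the left-hand side of each reaction stands an allylic cyanate: a three-carbon chain C3, C1, C7 with the cyanate group attached to C7 through O5. On the right-hand side stands an isocyanate: the isocyanate group is attached to C3 through N4, and C1 and C7 make up a vinyl group on C3. The new bond of the right-hand side is N4-C3, which forms, and O5-C7 breaks. C1-C3 drops to a single bond, while C7-C1 and C6-O5 each rise to a double bond. N4-C6 is a triple bond on the left-hand side and a double bond on the right-hand side. The one changed group stands on C3: the isopropoxy member has an isopropoxy group there, attached through its oxygen, and the 4-cyanophenyl member has a 4-cyanophenyl group, attached through a ring carbon. C3 is itself an atom whose bonds change, and the group stands directly on it on both sides of each reaction.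

The four reaction energies are electronic energies, computed at B3LYP-D3(BJ)/def2-SVP; both reaction energies are defined alike: the difference between the reactant and the product, each at its lowest located minimum, with the left-hand side subtracted; lower means more negative or less positive, and a lower member is named only where the two differ by more than 1.0 kcal/mol; structures are not part of the comparison: reactants and products are the gas-phase ones in both media.

The isopropoxy member has a reaction energy of -25.0 kcal/mol in the gas phase, the 4-cyanophenyl member one of -27.8 kcal/mol; the two differ by 2.8 kcal/mol, with the 4-cyanophenyl member the lower.

In a conductor-like polarizable continuum model of toluene the reaction energy of the isopropoxy member is -23.2 kcal/mol and that of the 4-cyanophenyl member -26.1 kcal/mol; the 4-cyanophenyl member's reaction energy is the lower of the two, by 2.9 kcal/mol.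

Subtracting the isopropoxy member's reaction energy from the 4-cyanophenyl member's gives the energy of a formal exchange: the 4-cyanophenyl member's reaction forwards, the isopropoxy member's backwards.

As the medium changes, the isopropoxy member's reaction energy shifts by +1.8 kcal/mol, the 4-cyanophenyl member's by +1.7 kcal/mol; the difference reads -2.8 kcal/mol in the gas phase and -2.9 kcal/mol in the conductor-like model of toluene and so changes by 0.1 kcal/mol.

The count for this class covers 205 pairs built from 147 reactions: the median sizes are 1.5 kcal/mol for the shift of a reaction energy and 0.2 kcal/mol for the change of a difference; in eight pairs out of ten the change stays at 0.5 kcal/mol or less; 151 pairs can be ranked in the gas phase, and in the conductor-like model of toluene the ranking is unchanged in 143, reversed in none and lost, as too close, in 8; this pair is part of that count.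

For a pair of the class that was not counted, take the difference as it stands in the gas phase and use that value in the conductor-like model of toluene: eight pairs out of ten stay within 0.5 kcal/mol; the lower member stays the lower in 143 of 151 pairs that can be ranked; single reaction energies are shifted at least twice as much, 1.5 kcal/mol against 0.2 kcal/mol in the median; the accuracy of the continuum model is not what these counts test.

In this pair the difference changes by 0.1 kcal/mol, within the rule's 0.5 kcal/mol; the ranking is the same both times: the 4-cyanophenyl member lies lower in the gas phase and in the conductor-like model of toluene.

How often such an estimate holds was counted on some computed cases of the class; for further cases it may hold less often.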